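How high is the barrier of the step `[C-:2]#[O+:4].CCNO[CH3:3]>>CCNO[CH2:3][CH:2]=[O:4]`, and what does its transition state look like?

The forecaster thought of a concerted insertion into a carbon-hydrogen bond. The carbon C2 of carbon monoxide should behave like a carbene carbon, with a lone pair and an empty acceptor orbital. It should take H3 from C3 in one three-centre motion and bond to C3 in that same motion. Partner A is `[C-:2]#[O+:4]`, which bears C2 and O4, and partner B is `CCNO[CH3:3]`, which bears C3 and H3. As drawn, C2-H3 and C3-C2 form and C3-H3 breaks, and the product is an aldehyde with O4 as its carbonyl oxygen. The methyl carbon C3 stands on an oxygen, and that oxygen is bonded to nitrogen.

The forecaster reasoned that the lone pair of this oxygen could donate into C3 as H3 leaves. That donation should trim the barrier somewhat, and the insertion would then cost less than one into a plain alkyl carbon-hydrogen bond. The forecaster judged carbon monoxide a very poor carbene with a tightly held lone pair. The forecaster argued that a strong carbon-hydrogen bond must break and that only a weak, long carbon-carbon contact would form in exchange. It reasoned that such an insertion should be intrinsically very difficult, and it guessed a figure for the barrier from that. The forecaster expected the overall step to be roughly thermoneutral to mildly exothermic. It concluded that a very difficult step of that kind should have a transition state lying about midway, and it called that central. The forecaster pictured C3-H3 stretched and C2-H3 still long, with the carbon-carbon contact only partly made.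

The energy comes first in this answer. What follows is electronic energy at M06-2X/def2-TZVP on geometries from B3LYP-D3(BJ)/def2-SVP in the gas phase wherever nothing else is named, with each barrier counted from the separated molecules. The insertion has a barrier of 85.5 kcal/mol in electronic energy above the separated molecules at M06-2X/def2-TZVP//B3LYP-D3(BJ)/def2-SVP in the gas phase. The blind forecast of 70.0 kcal/mol for the barrier in electronic energy above the separated molecules at M06-2X/def2-TZVP//B3LYP-D3(BJ)/def2-SVP in the gas phase was 15.5 kcal/mol too low.

Now the geometry, starting from the bond that breaks. Partner B carries C3-H3 at 1.11 Å at the reactant end of the path, and the optimised transition state has C3-H3 at 1.77 Å at the transition state. For this stretched bond, the forecast of 1.40 Å for C3-H3 was 0.37 Å too short. The hydrogen's new bond is next: the aldehyde carries C2-H3 at 1.12 Å at the product end of the path, and the transition state has C2-H3 at 1.21 Å at the transition state. The forecast of 1.35 Å for C2-H3 was 0.14 Å too long. The new carbon-carbon bond stands at C3-C2 at 2.27 Å, against C3-C2 at 1.52 Å at the product end of the path.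

Next come the orbitals of the two partners: in which direction can electrons move? The calculation places the HOMO of partner B at -6.4 eV at B3LYP-D3(BJ)/def2-SVP and the LUMO of partner A at -0.8 eV at B3LYP-D3(BJ)/def2-SVP, and on the other side the HOMO of partner A at -10.3 eV at B3LYP-D3(BJ)/def2-SVP and the LUMO of partner B at 1.6 eV at B3LYP-D3(BJ)/def2-SVP. Set side by side, the gap from the HOMO of partner A to the LUMO of partner B at B3LYP-D3(BJ)/def2-SVP, 11.8 eV, is larger than the gap from the HOMO of partner B to the LUMO of partner A at B3LYP-D3(BJ)/def2-SVP, 5.6 eV.

The electrons themselves can be followed through the charges and bond orders. By bond order is meant the Wiberg bond order in the IAO basis, by charge the IAO charge, at B3LYP-D3(BJ)/def2-SVP. Partner B has given up 0.11 e of charge at the transition state, and partner A has taken up 0.11 e of charge at the transition state. Atom by atom, H3 carries 0.12 e on H3 at the reactant end of the path and then 0.25 e on H3 at the transition state. The methyl carbon C3 goes with -0.16 e on C3 at the reactant end of the path and then -0.27 e on C3 at the transition state. The carbon of partner A has 0.16 e on C2 at the reactant end of the path and then 0.14 e on C2 at the transition state.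

For the bonds at the saddle region, the bond order of C2-H3 at the transition state, 0.63, is larger than that of C3-C2, 0.56. The two other changing bonds show a bond order of 0.09 for C3-H3 at the transition state and a bond order of 2.18 for C2-O4. What remains is how far each bond has come. C3-H3 stands at 91% of its change in bond order, and C2-H3 stands at 71% of its change in bond order. C3-C2 stands at 58% of its change in bond order. In direct comparison, at the transition state, C2-H3 is less advanced than C3-H3, and at the transition state, C3-H3 is further along than C3-C2. The three forming and breaking bonds have made 73% of their change in bond order on average at the transition state, and the step has a synchronicity of 0.88 at the transition state. The blind forecast that the transition state would be central does not hold: the transition state is late.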